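Let us stand at the reactant end of the path and put the whole reaction on the board: `C[C:5](=O)[CH2:6][C@H:1](N)[C:2](C)=O>>C[C:5](=O)[C@H:1](N)[CH2:6][C:2](C)=O`. On the left, the molecule is a chain of six carbons with two ketone carbonyls. C1 carries the amino group and one hydrogen, and it is bonded to C6 and to C2. C2 is the carbonyl carbon of an acetyl group. C6 is a methylene carbon, and its other carbon neighbour is C5, the carbonyl carbon of a second acetyl group.

On the right, C1 and C6 are still bonded to each other, and the amino group is still on C1. What differs is where the acetyl groups are attached: C5 is now bonded to C1, and C2 is now bonded to C6. The two acetyl groups have swapped carbons. Reading the drawings, then, C1-C5 forms and C6-C2 forms, and C1-C2 breaks and C6-C5 breaks. The reacting atoms C1, C5, C6 and C2 form a ring of four atoms at the transition state.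

We fix our terms now, with all four bonds still as drawn on the left. Barriers are counted from the minimum at the reactant end of the path; unless something else is named they are given in electronic energy, in the gas phase, at B3LYP-D3(BJ)/def2-SVP. By bond order is meant the Wiberg bond order in the IAO basis.

On the board we write the four bonds side by side, C1-C5 and C6-C2 next to C1-C2 and C6-C5. 1% into the stretch of the path in which the bonds change, the electronic energy at B3LYP-D3(BJ)/def2-SVP in the gas phase stands at 41.4 kcal/mol above the minimum at the reactant end of the path; C1-C5 is 2.20 Å long (bond order 0.08), C6-C2 is 1.99 Å long (0.20), C1-C2 is 1.46 Å long (0.97), C6-C5 is 1.47 Å long (1.01).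

How high is the pass between the two ends? The climb in the calculation comes out as a 91.7 kcal/mol barrier in electronic energy above the minimum at the reactant end of the path at B3LYP-D3(BJ)/def2-SVP in the gas phase. Beside it stands a 95.6 kcal/mol barrier in electronic energy above the minimum at the reactant end of the path at ωB97M-V/def2-TZVP//B3LYP-D3(BJ)/def2-SVP in the gas phase.

Where does the transition state lie? The transition state comes at 51% of the stretch of the path in which the bonds change. The four forming and breaking bonds have made 51% of their change in bond order at the transition state, on average: by that measure (under 40% early, over 60% late) it is central; where it lies on the way, in per cent of the stretch, is another measure.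

Which of the two new bonds has come further at the transition state? At the transition state, C1-C5 is less advanced than C6-C2.

Do the four bonds change together or one after the other? Along the path C6-C2 changes before C1-C5; along the path C1-C2 lags behind C6-C2; along the path C6-C2 changes before C6-C5. Along the path the bonds change in one stage. Two marks on the path place C6-C2 and C1-C5. C6-C2 is half changed at 29% of the stretch of the path in which the bonds change, and C1-C5 is half changed at 52% of that stretch.

We turn to the same four bonds, C1-C5, C6-C2, C1-C2 and C6-C5, once more. 97% into the stretch of the path in which the bonds change, the electronic energy at B3LYP-D3(BJ)/def2-SVP in the gas phase stands at 42.5 kcal/mol above the minimum at the reactant end of the path; C1-C5 is 1.52 Å long (bond order 0.93), C6-C2 is 1.45 Å long (1.02), C1-C2 is 2.08 Å long (0.12), C6-C5 is 2.04 Å long (0.13).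

The point at 97% of that stretch is not the path's end: its energy stands 44.8 kcal/mol above the minimum at the product end of the path. The computed balance is a -2.3 kcal/mol reaction energy in electronic energy between the minima at the two ends of the path at B3LYP-D3(BJ)/def2-SVP in the gas phase.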